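Two neighbouring ring carbons of the benzene ring on the left of `CNC(=O)[c:3]1[c:2]([O:9][CH2:4][CH:5]=[CH2:11])cc[cH:1][cH:10]1>>CNC(=O)[C@:3]1([CH2:11][CH:5]=[CH2:4])[C:2](=[O:9])C=C[CH:1]=[CH:10]1` carry the groups at the reacting atoms. C2 bears O9, the oxygen of an allyl ether, and C3 bears a secondary amide with a methyl group on nitrogen. C3 has no hydrogen; its other ring neighbour is C10, which is bonded to C1, and the other carbon next to C2 is unlabelled and bears hydrogen. The allyl chain runs from O9 through the methylene carbon C4 to C5 and ends at the alkene carbon C11.

On the right the ring is a cyclohexadienone. C3 now has four carbon neighbours: C2, C10, the amide carbon and C11. The allyl group is therefore joined to the ring through C11, and C4 has become its terminal methylene end. One bond forms and one breaks: C3-C11 forms and O9-C4 breaks. In the same step C2-O9 rises to a double bond, C4-C5 rises to a double bond, C5-C11 drops to a single bond, C3-C2 drops to a single bond, C10-C3 drops to a single bond and C1-C10 rises to a double bond.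

The step drawn here, read from left to right, is a Claisen-type [3,3]-sigmatropic rearrangement of an allyl vinyl or allyl aryl ether, sulfide or amine. In the calculation the six atoms of the ring in which the bonds form and break lie at the transition state roughly as in the boat form of cyclohexane. The path runs in one stage.

The drawing leaves two matters open: the place of the transition state on the path, and the order in which C3-C11 and O9-C4 change. For what comes, energies are given in electronic energy at B3LYP-D3(BJ)/def2-SVP in the gas phase and a barrier is counted from the minimum at the reactant end of the path, unless something else is named. Likewise, bond orders are Wiberg bond orders in the IAO basis and charges are IAO charges.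

Where does the transition state lie? At the transition state the two forming and breaking bonds stand, on average, at 55% of their change in bond order; under 40% counts as early and over 60% as late, so it is central; the per cent of the stretch measures something else, the place on the way. On the path itself, 55% of the stretch of the path in which the bonds change lies before the transition state. The atoms to look at there are those of C3-C11 and O9-C4: the point at 55% of the stretch of the path in which the bonds change has an electronic energy at B3LYP-D3(BJ)/def2-SVP in the gas phase of 30.1 kcal/mol above the minimum at the reactant end of the path, with 2.36 Å for C3-C11 (bond order 0.28), 2.32 Å for O9-C4 (0.20). The calculation puts the step at a barrier of 30.1 kcal/mol at B3LYP-D3(BJ)/def2-SVP in the gas phase, in electronic energy, above the minimum at the reactant end of the path. Beside it stands a barrier of 38.3 kcal/mol at ωB97M-V/def2-TZVP//B3LYP-D3(BJ)/def2-SVP in the gas phase, in electronic energy, above the minimum at the reactant end of the path.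

Do C3-C11 and O9-C4 change together, or one after the other? Along the path C3-C11 lags behind O9-C4. In figures, O9-C4 has made half of its change by 31% of the stretch of the path in which the bonds change, and C3-C11 has made half of its change by 69% of that stretch.

Attention then returns to the distance between C3 and C11 and the distance between O9 and C4: the point at 98% of the stretch of the path in which the bonds change has an electronic energy at B3LYP-D3(BJ)/def2-SVP in the gas phase of 19.9 kcal/mol above the minimum at the reactant end of the path, with 1.74 Å for C3-C11 (bond order 0.79), 2.69 Å for O9-C4 (0.02). The path goes on beyond the point at 98% of that stretch: the energy there is still 10.9 kcal/mol above the minimum at the product end of the path. The calculation gives a 9.0 kcal/mol reaction energy at B3LYP-D3(BJ)/def2-SVP in the gas phase, in electronic energy, between the minima at the two ends of the path.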